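`C[N:8]1[C:1](=[O:6])[C:7](=[O:5])[CH:4]=[C:9]1c1ccc(-c2ccoc2)cc1>>C/[N:8]=[C:9](\c1ccc(-c2ccoc2)cc1)[CH:4]=[C:7]=[O:5].[C-:1]#[O+:6]`

`C[N:8]1[C:1](=[O:6])[C:7](=O)[CH:4]=[C:9]1c1ccc(C(=O)C(F)(F)F)cc1>>C/[N:8]=[C:9](\c1ccc(C(=O)C(F)(F)F)cc1)[CH:4]=[C:7]=O.[C-:1]#[O+:6]`

The two reactions shown share their class: either one, taken from left to right as drawn, is a loss of carbon monoxide from a pyrrole-2,3-dione to an imidoylketene.

The 3-furyl member and the trifluoroacetyl member share one core. On the left-hand side of each stands a single molecule built on a five-membered ring with two neighbouring carbonyl groups. Round that ring, N8 carries a methyl group and is bonded to C1, C1 holds O6 as a carbonyl oxygen and is bonded to C7, C7 holds the other carbonyl oxygen and is bonded to C4, C4 is double-bonded to C9, and C9 is bonded back to N8 and carries a benzene ring. On the right-hand side of each stand two molecules: an open-chain imidoylketene and carbon monoxide. Two bonds break, N8-C1 and C1-C7, and the five-membered ring is gone. C1 and O6 make up the carbon monoxide, and C1-O6 rises to a triple bond. In the open chain, N8-C9 rises to a double bond, C4-C9 drops to a single bond and C7-C4 rises to a double bond, which gives the ketene end at C7. The one group that differs is the substituent on the benzene ring: a 3-furyl group in the 3-furyl member, a trifluoroacetyl group in the trifluoroacetyl member. On both sides of each reaction it stands on the ring carbon opposite the one bonded to C9. It is on no atom whose bonds change and next to none: the benzene ring lies between it and C9.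

Gas phase and electronic energy are common to the four reaction energies; for both members the reaction energy is taken between the separate, relaxed molecules of the two sides, right-hand side less left-hand side; the same structures, those optimised at B3LYP-D3(BJ)/def2-SVP, are used at both levels; lower means further towards the negative; at 1.0 kcal/mol or less apart, two reaction energies are too close to call.

The reaction energies at M06-2X/def2-TZVP are 31.2 kcal/mol (the 3-furyl member) and 29.7 kcal/mol (the trifluoroacetyl member): the trifluoroacetyl member is lower in reaction energy by 1.5 kcal/mol.

The 3-furyl member has a reaction energy of 31.2 kcal/mol at ωB97M-V/def2-TZVP, the trifluoroacetyl member one of 29.8 kcal/mol; the difference comes to 1.4 kcal/mol, and the lower value belongs to the trifluoroacetyl member.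

On paper, the trifluoroacetyl member's reaction forwards and the 3-furyl member's backwards add up to an exchange, whose energy is the trifluoroacetyl member's reaction energy less the 3-furyl member's.

From M06-2X/def2-TZVP to ωB97M-V/def2-TZVP, 0.0 kcal/mol is the shift of the 3-furyl member's reaction energy and +0.1 kcal/mol that of the trifluoroacetyl member's: the difference goes from -1.5 kcal/mol to -1.4 kcal/mol, a change of 0.1 kcal/mol.

Within the class (202 counted pairs from 139 reactions), one reaction energy shifts by 0.3 kcal/mol and a pair's difference by 0.3 kcal/mol (median sizes); in eight pairs out of ten the difference changes by 0.7 kcal/mol at most; a lower member can be named at M06-2X/def2-TZVP in 144 pairs: at ωB97M-V/def2-TZVP the same member is lower in 136, the other in none, and the call is too close in 8; that count includes this pair.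

Looking ahead to the next pair of this class, the difference at ωB97M-V/def2-TZVP can be put equal to the one at M06-2X/def2-TZVP, a rule that is off by 0.7 kcal/mol or less eight times out of ten; of the 144 ranked pairs the ranking survives in 136; here the difference is no steadier than a single reaction energy, whose median shift is 0.3 kcal/mol against 0.3 kcal/mol; agreement between the two settings is counted; the accuracy of either level is a separate matter.

This pair: a change of 0.1 kcal/mol in the difference, within the 0.7 kcal/mol that covers eight pairs in ten; the ranking is the same both times: the trifluoroacetyl member lies lower at M06-2X/def2-TZVP and at ωB97M-V/def2-TZVP.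

How often such an estimate holds was counted on some computed cases of the class; for further cases it may hold less often.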